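`Br[C:4](=[CH2:1])[CH:5]=[O:2].CO[C:7](OC)=[CH2:9]`

The bonds to be made, C1-C7 and O2-C9, and the double bonds to be given up are read by their atom labels from the reaction as drawn: `Br[C:4](=[CH2:1])[CH:5]=[O:2].CO[C:7](OC)=[CH2:9]>>CO[C:7]1(OC)[CH2:1][C:4](Br)=[CH:5][O:2][CH2:9]1`. The step drawn here, read from left to right, is a hetero-Diels-Alder reaction of a heterodiene with an alkene.

The heterodiene `[CH2:1]=[C:4](Br)[CH:5]=[O:2]` is an aldehyde whose four atoms C1, C4, C5 and O2 run as a carbon-carbon double bond, a single bond and a carbonyl group. The alkene `[CH2:9]=[C:7](OC)OC` is a ketene acetal, with its double bond between C7 and C9. The product `CO[C:7]1(OC)[CH2:9][O:2][CH:5]=[C:4](Br)[CH2:1]1` is a single molecule with a six-membered ring of five carbons and one oxygen. C1-C7 is one new bond, and it joins the methylene end of the heterodiene to the acetal carbon of the alkene. O2-C9 is the other new bond, and it joins the carbonyl oxygen to the methylene end of the alkene. C1-C4 drops to a single bond, as do C5-O2 and C7-C9. C4-C5 rises to a double bond. In the heterodiene, a bromine sits on C4 and a hydrogen on C5, and in the alkene, two methoxy groups sit on C7. On the product side, C4 and C5 are the alkene carbons of the ring, and C7 is its ketal carbon.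

A reaction energy here is the product side's energy less the reactant side's, taken between the separate, relaxed molecules of the two sides; in this class two molecules become one; the level is B3LYP-D3(BJ)/def2-SVP in the gas phase, for geometries and harmonic frequencies too. In electronic energy the reaction energy is -29.6 kcal/mol, with zero-point energy -24.4 kcal/mol: this step's correction comes to +5.2 kcal/mol. Zero-point energy is what vibrations hold even at absolute zero; one molecule made from two has more vibrations than the two had together. Over 22,029 computed steps of every class in which two molecules become one (up to 28 non-hydrogen atoms), the middle one of the corrections is +4.5 kcal/mol; four in five stay between +3.4 kcal/mol and +5.6 kcal/mol; where no class is known, add 4.5 kcal/mol to the electronic reaction energy and keep a margin of 1.1 kcal/mol. That margin comes from the classes counted, most of them cycloadditions, and holds less often outside them. The 174 steps counted for this class have their median correction at +5.3 kcal/mol, and four in five of the corrections lie between +4.9 kcal/mol and +6.0 kcal/mol; this step lies inside that range. The reaction energy with zero-point energy of a further step of this class is estimated by its electronic reaction energy plus 5.3 kcal/mol, the margin being 0.7 kcal/mol, that range's farthest reach from its median; it is the correction's spread that the margin measures: how accurate the reaction energy is at this level is another matter. On this step, by the count of molecules alone, -29.6 kcal/mol plus 4.5 kcal/mol gives -25.1 kcal/mol, 0.7 kcal/mol from the computed -24.4 kcal/mol: inside the count's margin of 1.1 kcal/mol. With the class's median instead, -29.6 kcal/mol plus 5.3 kcal/mol makes -24.3 kcal/mol, 0.1 kcal/mol away from the computed -24.4 kcal/mol, inside the class's margin of 0.7 kcal/mol; the nearer estimate is the class's.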